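Which molecules stand on the two sides of this step, and which bonds change between them?

In `CC[S:5]([CH2:7][CH3:1])=[N:2]S(=O)(=O)CC(=O)OC>>[CH2:1]=[CH2:7].CC[S:5][NH:2]S(=O)(=O)CC(=O)OC`, S5 carries two ethyl groups and N2 carries a sulfonyl group, whose sulfur bears a methylene attached to a methyl ester.

As drawn, from left to right, this step is a syn elimination of a sulfilimine over five centres, the nitrogen taking the beta hydrogen, giving an alkene and a sulfenamide.

The reactant `CC[S:5]([CH2:7][CH3:1])=[N:2]S(=O)(=O)CC(=O)OC` is the sulfilimine, a single molecule with no formal charges as drawn, and its sulfur-nitrogen bond is drawn double. One of its ethyl groups takes part in the change of bonds: C7 is the methylene carbon bonded to S5, and C1 is the methyl carbon bonded to C7. C1 carries three hydrogens, and H1 is one of them.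

The product side holds two molecules. The first, `[CH2:1]=[CH2:7]`, is ethene, which contains C1 and C7 and no sulfur or nitrogen. Here C1-C7 rises to a double bond, and C1 carries two hydrogens. The second, `CC[S:5][NH:2]S(=O)(=O)CC(=O)OC`, is the sulfenamide, with one ethyl group on S5 and with the former H1 on N2. Its sulfur-nitrogen bond is drawn single.

Three bonds on the drawn list change in the step. H1-N2 forms and is the new bond on the product side. H1-C1 breaks, and C7-S5 breaks as well.

Both reaction energies are differences between the separate, relaxed molecules of the two sides, product side less reactant side; throughout this class one molecule becomes two; a single level serves throughout, B3LYP-D3(BJ)/def2-SVP in the gas phase, for geometries and harmonic frequencies too. A correction of -2.8 kcal/mol leads from this step's reaction energy of 2.2 kcal/mol in electronic energy to -0.6 kcal/mol with zero-point energy. Zero-point energy is what vibrations hold even at absolute zero, and the correction is its change from the reactant side to the product side; one molecule ends as two, so some vibrations have turned into free motion, and the product side holds less zero-point energy. For the 8,900 computed steps of whatever class in which one molecule becomes two, the largest with 27 non-hydrogen atoms, -3.7 kcal/mol is the median correction, and from -5.0 kcal/mol to -2.4 kcal/mol lie four in five; a step of an unknown class can go by the rule by the count of molecules: take 3.7 kcal/mol off its electronic reaction energy, with a margin of 1.3 kcal/mol. For the 95 steps counted in this class alone the correction has a median of -2.6 kcal/mol and spans -3.0 kcal/mol to -2.3 kcal/mol in four cases of five; this step lies inside that range. On a further step of the class the estimate of the reaction energy with zero-point energy is its electronic reaction energy less 2.6 kcal/mol, with a margin of 0.4 kcal/mol, that range's farthest reach from its median, which covers at least four in five of the counted steps; what the margin covers is the correction's spread, not the error of a reaction energy. On this step the rule by the count of molecules gives -1.5 kcal/mol against -0.6 kcal/mol computed: 0.9 kcal/mol apart, inside the count's margin of 1.3 kcal/mol. Worked with the class's median, 2.2 kcal/mol less 2.6 kcal/mol comes to -0.4 kcal/mol, which lies 0.2 kcal/mol from the computed -0.6 kcal/mol, inside the class's margin of 0.4 kcal/mol; here the class's rule comes nearer. This step's electronic reaction energy is better taken from ωB97M-V/def2-TZVP, which on the same geometries gives +6.6 kcal/mol. With zero-point energy that makes +3.8 kcal/mol, which is uphill, not downhill.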